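`[CuH:4]<-1<-2(<-[CH:1](CO[C@@H]3CCC(=C(N(C)Cc4ccc(Cl)nc4)N3C)[N+]([O-])=O)=[CH2:3]1)<-[P](C)(C)c1ccccc1[P]2(C)C`

Cu4 holds a hydrogen, H4, the side-on alkene C1-C3, and a chelate through both phosphorus atoms. I write the step down first: `[CuH:4]<-1<-2(<-[CH:1](CO[C@@H]3CCC(=C(N(C)Cc4ccc(Cl)nc4)N3C)[N+]([O-])=O)=[CH2:3]1)<-[P](C)(C)c1ccccc1[P]2(C)C>>[Cu:4]<-1([CH2:3][CH2:1]CO[C@@H]2CCC([N+]([O-])=O)=C(N(Cc3cnc(Cl)cc3)C)N2C)<-[P](C)(C)c2ccccc2[P]1(C)C`. The ligands on Cu4 at the start include bis(dimethylphosphino)benzene. I read that chelate as a five-membered ring with Cu4, and its benzene edge stays untouched. Now I turn to the alkene. C3 carries only hydrogens. C1 carries a hydrogen and a side arm. I follow that arm through an ether oxygen to a six-membered ring with nitrogen in it. That ring bears a nitro group on its carbon-carbon double bond. The other carbon of that double bond bears an amine, and the amine leads to a chlorinated aromatic ring that contains nitrogen. The ether carbon of the six-membered ring is a stereocentre, and I leave it aside. None of this arm touches Cu4.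

What kind of step do I have? What happens here is an insertion of an alkene into a copper-hydrogen bond that leaves copper on the end carbon. Which bonds are in play? As the drawing has it, C1-H4 forms, and Cu4-H4 and Cu4-C1 break. Now I ask what the drawing leaves open. Did the calculation pick the direction of addition? The drawing fixed the direction of addition, the calculation did not find it, and the direction that puts Cu4 on C1 is not part of this account. Was another group of the molecule put to the test? No other reactive group of the molecule was tested. Which spin state do I carry along? All three points were computed with paired spins, as a singlet.

I note my footing before I read any shape. Both energies and geometries were computed with OrbMol v2 (a neural network potential); the potential was trained to reproduce ωB97M-V/def2-TZVPD, and geometries and energies carry a correction from a small network, which learned at that level from related steps but from none that leave copper on the end carbon. I begin with the hydrogen on the metal. In the starting form Cu4-H4 is 1.60 Å, at the top of the barrier 1.62 Å. Then I look at the carbon that takes it. In the starting form Cu4-C1 is 2.32 Å, at the top of the barrier 2.09 Å. C1-C3 is 1.35 Å in the starting form and 1.43 Å at the top of the barrier. I follow H4 on its way to C1. C1-H4 is 1.63 Å at the top of the barrier. In the final form Cu4 holds C3, C1 holds the former H4, C1-C3 is a single bond, and the chelate remains on Cu4. No bond lengths are quoted for the end, as too few were checked.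

I come to the energies now. Numbers mean gas-phase electronic energy, counted from the starting minimum. The path passes through a saddle point 8.7 kcal/mol above the start. The barrier belongs to one initial conformer. The end lies 19.7 kcal/mol below the start. I write down my last note on these figures. Electronic energies include no zero-point energy, and a hydrogen moves in this step.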